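A: The forecaster had the structures, the bonds that change, the level and the medium, and it had no number from the calculation. The step as drawn is `N(CCO)C(c1cc([nH]n1)-[c:7]1ccc[c:3]([N+]([O-])=O)[cH:8]1)=O.[CH3:1]>>C1C=C[C:3]([C@H:8]([CH3:1])[C:7]=1c1[nH]nc(c1)C(=O)NCCO)[N+](=O)[O-]`.
B: What kind of step is that?
A: As drawn, the step is an addition of a small carbon radical to a ring carbon of a six-membered aromatic ring.
B: Walk me through the atoms.
A: C1 is the carbon of the methyl radical. C8 carries a hydrogen in the substrate and sits between C3, which bears the nitro group, and C7, which bears the pyrazole ring. C8-C1 forms, and in the product C8 carries both the hydrogen and the methyl group, with C3-C8 and C7-C8 drawn as single bonds.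
B: How did the forecaster get from that to a barrier?
A: It reasoned that spin in the adduct would sit mainly on the two carbons flanking C8 and on the carbon para to it. The forecaster argued that the nitro group and the pyrazole would both spread the odd electron.
B: Anything polar?
A: The forecaster thought the methyl radical mildly nucleophilic, and it expected a polar advantage at a ring bearing a nitro group.
B: And the two groups beside C8?
A: The forecaster judged their hindrance small, since it pictured the methyl approaching perpendicular to the ring.
B: What was its yardstick?
A: The forecaster reasoned from methyl addition to an unsubstituted ring, and it expected these effects to put this barrier below that one.
B: And the forming bond?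
A: The forecaster expected a clearly exothermic step with an early transition state. It reasoned that a long C8-C1 distance should go with that, and that the lowered barrier should stretch it slightly further.
B: Now the calculation. What kind of energies are we talking about?
A: The zero is the separated molecules, with gas-phase electronic energy. A neural network potential named OrbMol v2 supplied the energies and geometries.
B: What is the barrier?
A: The calculation shows a barrier of 4.9 kcal/mol. The blind guess of 7.0 kcal/mol for the barrier proved 2.1 kcal/mol too high. A single initial conformer lies behind the barrier.
B: And the energy of the step overall?
A: The step comes with a -23.1 kcal/mol reaction energy, between the isolated, relaxed molecules of the two sides.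
B: Now the ring bonds at C8.
A: On the nitro side the optimised structures have C3-C8 at 1.38 Å at the path's reactant end, a C3-C8 distance of 1.40 Å at the transition state and a C3-C8 distance of 1.49 Å at the product end of the path. On the pyrazole side come a C7-C8 distance of 1.39 Å in the path's first minimum, a C7-C8 distance of 1.42 Å in the transition state and a C7-C8 distance of 1.51 Å at the product end.
B: What about the new bond itself?
A: It shows C8-C1 of length 1.55 Å at the path's product end, against a C8-C1 distance of 2.26 Å in the transition state. The forecast of 2.32 Å for C8-C1 turned out 0.06 Å too long. The potential imitates ωB97M-V with def2-TZVPD. To agree with DFT on similar steps, the energy of the separated reactants was raised by four tenths of a kcal/mol.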